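Take this reaction as drawn, `C[C:8]1=[C:6](c2cccc([N+](=O)[O-])c2)[CH2:4][O:1][S@@:7](=O)[CH2:9]1>>C[C:8]([C:6](c1cccc([N+](=O)[O-])c1)=[CH2:4])=[CH2:9].O=[S:7]=[O:1]`, and begin with the bonds. C9-S7 has to break and C4-O1 has to break, and the drawing shows no bond forming between atoms that were apart. What happens to the bonds that stay? C9-C8 rises to a double bond, C6-C4 rises to a double bond and O1-S7 rises to a double bond, while C8-C6 drops to a single bond. The ring of six atoms in `CC1=C(c2cccc([N+](=O)[O-])c2)CO[S@@](=O)C1` comes apart into the diene `C=C(C)C(=C)c1cccc([N+](=O)[O-])c1` and sulfur dioxide, `O=S=O`.

Now make one change. The group on C6 is 3-nitrophenyl in that reactant; in `C[C:8]1=[C:6](O[Si](C)(C)C)[CH2:4][O:1][S@@:7](=O)[CH2:9]1` the same position carries trimethylsiloxy, and the rest of the molecule stays as it was. Where does that put the change? C6 is in neither breaking bond. You find it directly beside C4, the carbon that loses O1. Two questions are open for you. Does the barrier respond to a swap at this position, and do the two breaking bonds respond alike?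

Before any energy, one note on how the numbers are counted: barriers are counted from the reactant at its lowest located minimum; unless something else is named they are given in electronic energy, in the gas phase, at ωB97M-V/def2-TZVP//B3LYP-D3(BJ)/def2-SVP. Each member's transition state is the exo one; the endo paths are not compared here. What does the swap do to the barrier? From the 3-nitrophenyl member to the trimethylsiloxy member the barrier in electronic energy above the reactant at its lowest located minimum at ωB97M-V/def2-TZVP//B3LYP-D3(BJ)/def2-SVP in the gas phase goes up by 1.4 kcal/mol, from 26.7 kcal/mol to 28.1 kcal/mol.

Now look at each transition state and judge it for yourself. Start from C4-O1, the bond beside the group, then go on to C9-S7. One note on the language of bond change: bond orders are Wiberg bond orders in the IAO basis, at B3LYP-D3(BJ)/def2-SVP. The optimised structures have lengths of 2.32 Å for C9-S7 and 1.95 Å for C4-O1 at the transition state of the 3-nitrophenyl member in one case and lengths of 2.27 Å for C9-S7 and 1.97 Å for C4-O1 at the transition state of the trimethylsiloxy member in the other. Compare them, starting with C4-O1: the two members are about the same in the C4-O1 distance, the mean share of their change in bond order that the two breaking bonds have made and the synchronicity, all at the transition state. What about C9-S7? C9-S7 at the transition state of the trimethylsiloxy member, 2.27 Å, is shorter than that bond at the transition state of the 3-nitrophenyl member, 2.32 Å. And where on the path does each saddle point stand? The transition state is central in both members.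

Where does the step end, once the diene and sulfur dioxide are apart? The reaction energy in electronic energy between the separate, relaxed molecules of the two sides at ωB97M-V/def2-TZVP//B3LYP-D3(BJ)/def2-SVP in the gas phase for the 3-nitrophenyl member, 10.0 kcal/mol, and that for the trimethylsiloxy member, 10.0 kcal/mol, are about the same. One last pair, for you to set beside the barriers you have already seen: the barrier in electronic energy above the reactant at its lowest located minimum at B3LYP-D3(BJ)/def2-SVP in the gas phase for the 3-nitrophenyl member, 21.1 kcal/mol, and that for the trimethylsiloxy member, 22.0 kcal/mol, are about the same.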